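A: Four bonds are at stake in `O=[C:5]1[CH:8]=[C:7](Br)[C@@H:1]1F>>O=[C:5]=[CH:8]/[C:7](Br)=[CH:1]/F`: C5-C1, C5-C8, C7-C1 and C8-C7.

B: Which of them breaks outright?

A: C5-C1 breaks. No bond forms between atoms that were apart.

B: And the other three?

A: C5-C8 rises to a double bond. C7-C1 rises to a double bond. C8-C7 drops to a single bond.

B: Read the reactant for me, atom by atom.

A: It is a four-membered ring of C5, C8, C7 and C1, a cyclobutenone. C5 carries the carbonyl oxygen, C8 carries hydrogen, C7 carries bromine, and C1 carries fluorine and hydrogen. C8-C7 is the double bond of the ring.

B: And the product?

A: An open chain, a vinylketene, with oxygen, C5, C8, C7 and C1 in a row. C5 now has a double bond on each side, one to oxygen and one to C8. The carbon-oxygen double bond stays through the step, and bromine and fluorine stay on their carbons.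

B: How do the electrons add up?

A: Two pairs are redistributed over the four ring carbons. The pair of C5-C1 and the pi pair of C8-C7 reappear as the pi pairs of C5-C8 and C7-C1.

B: What becomes of the stereocentre?

A: C1 is a stereocentre in the reactant and an alkene carbon in the product. The chain as drawn has fluorine on C1 trans to C8 across C7-C1.

B: How high is the barrier to this ring opening?

A: Energies are electronic, at B3LYP-D3(BJ)/def2-SVP; the barrier is counted from the minimum at the reactant end of the path; each number in a solvent rests on single points at the gas-phase geometries and is set against the gas phase; 0.5 kcal/mol or less counts as about the same. The calculation gives the ring opening a barrier of 20.4 kcal/mol in the gas phase.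

B: The path runs from the closed ring to the open chain, and C5-C1 is the bond that breaks along it.

A: In acetonitrile the conductor-like model raises the barrier by 1.6 kcal/mol and SMD raises it by 2.2 kcal/mol.

B: In toluene the conductor-like model raises the barrier by 0.9 kcal/mol and SMD raises it by 1.6 kcal/mol.

A: In the conductor-like model the barrier comes out 0.7 kcal/mol higher in acetonitrile than in toluene.

B: By charge is meant the IAO charge.

A: The labelled atoms are the four ring carbons as drawn, C5, C8, C7 and C1, and at them C5-C1 breaks, C5-C8 and C7-C1 each rise to a double bond, and C8-C7 drops to a single bond.

B: At the transition state the labelled atoms bear about as much charge, signs aside, as at the reactant end of the path. Take 100 steps computed alike whose labelled atoms bear about as much charge, signs aside, at the transition state: acetonitrile in the conductor-like model lowers the barrier in 51 of them, leaves it about the same in 33 and raises it in 16; this step is among the 16 with the higher barrier; in SMD acetonitrile raises this step's barrier.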